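`Br[C:2]#[N+:9][O-:7].c1coc([C:3]#[N:8])n1`

Which bonds have to be made and which broken among C2, N9, O7, C3 and N8 in `Br[C:2]#[N+:9][O-:7].c1coc([C:3]#[N:8])n1>>Br[c:2]1[n:9][o:7][c:3](-c2ncco2)[n:8]1`?

As drawn, from left to right, this step is a 1,3-dipolar cycloaddition of a nitrile oxide to a nitrile.

What are the two molecules? The one on the left is a bromonitrile oxide, an open chain of bromine, C2, N9 and O7. C2 carries the bromine and is joined to N9 by a triple bond. N9 bears a formal positive charge. O7, bound to N9 by a single bond, bears a formal negative charge. The other molecule is an oxazole, a five-membered ring of three carbons, one oxygen and one nitrogen. The ring carbon between that oxygen and that nitrogen carries a cyano group, made up of C3 and N8 joined by a triple bond.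

Which atoms meet? The two ends of the chain C2-N9-O7 add across the cyano group. C2 bonds to the cyano nitrogen, and C2-N8 forms. O7 bonds to the cyano carbon, and O7-C3 forms. These two are the new bonds.

What becomes of the bonds already there? As drawn, none of them breaks outright. C2-N9, triple on the left, drops to a double bond. N8-C3, triple on the left, drops to a double bond as well. N9-O7 is drawn single on both sides.

What is new in the product? It is a five-membered ring with two nitrogens and one oxygen, and its formal charges are gone. Bromine stands on C2, and the oxazole ring stands on C3.

B3LYP-D3(BJ)/def2-SVP, gas phase, for energies, geometries and harmonic frequencies alike; in this class two molecules meet at the saddle point, and both barriers count from the separated molecules. Zero-point energy is what a molecule's vibrations keep at absolute zero; a barrier takes in its change from starting point to saddle point. This reaction's barrier: 9.4 kcal/mol in electronic energy, 9.8 kcal/mol with zero-point energy; the correction is +0.4 kcal/mol. Four in five of 56 counted reactions of the class show a correction from +0.4 kcal/mol to +1.2 kcal/mol, median +0.7 kcal/mol. What to try on a further reaction of the class: add 0.7 kcal/mol, allow a margin of 0.5 kcal/mol; at least four cases in five stayed inside that. For this reaction the sum is 10.1 kcal/mol, the computed barrier 9.8 kcal/mol: a gap of 0.3 kcal/mol, inside the margin.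

How often such an estimate holds was counted on some computed cases of the class; for further cases it may hold less often.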